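`CO[c:9]1ccc[cH:1][c:8]1-[n:3]1[c:5](-[c:7]2csc(N(C(C)=O)C(C)=O)n2)nn[c:6]1[SH:4]`, compound P, is where I begin. I start at the acetyl groups, both on the same nitrogen, walk through the thiazole ring into the triazole ring, and land on N3, the atom that holds the benzene ring through N3-C8. In each the step is a turn around the bond between two aromatic rings, through the plane. I keep that picture in mind for every drawing in these notes. The neural network potential OrbMol v2 supplied both energies and geometries. Back to the sketch on my page, then. Around N3-C8 of compound P, C5 bears an aryl ring, C6 bears a sulfur substituent, C1 bears a hydrogen and C9 bears a methoxy group. In the flat form of compound P C6 lines up with C1, and C5 with C9. The angle between the two ring planes of compound P is about 65° at the outset, 6° at the top and about 60° at the finish. On the edge where C6 of compound P faces C1, the closest contact at the top is S4···H1 at 2.19 Å. A turn about C5-C7 of compound P comes with the motion.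

Next up is `CN(C)c1c[c:11]([O:17]C)[c:14](-[c:12]2[n:10]c3c(c(=O)n(C)c(=O)n3C)[n:13]2-[c:16]2cc(F)cc(F)c2)[cH:15]c1`, compound Q. This time I set off from the dimethylamino group, cross its benzene ring, and reach C14, bonded to C12 of an imidazole ring, which is fused to a uracil ring carrying methyl groups on both its nitrogens. Around C14-C12 of compound Q, C15 bears a hydrogen, C11 bears a methoxy group, N10 is bare and N13 bears an aryl ring. In the flat form of compound Q C11 lines up with N10, and C15 with N13. The twist of one ring against the other of compound Q is about 65° at the outset, 0° at the top and about 65° at the finish. On the edge where C11 of compound Q faces N10, the closest contact at the top is O17···N10 at 2.62 Å. A turn about N13-C16 of compound Q comes with the motion.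

Last comes `COc1c[c:22](OC)[c:21](-[c:24]2[cH:18]c(-c3ccccc3)n[n:26]2-[c:20]2ccccc2)[c:25]([OH:19])c1`, compound R. The phenyl ring at the far end sits on a pyrazole ring, and I follow that ring round to C24, which reaches across C21-C24 to a benzene ring dressed with oxygen groups. Around C21-C24 of compound R, C25 bears a hydroxy group, C22 bears a methoxy group, N26 bears an aryl ring and C18 bears a hydrogen. At the top C25 of compound R faces C18 and C22 faces N26. The twist of one ring against the other of compound R is about 60° at the outset, 0° at the top and about 60° at the finish. On the edge where C25 of compound R faces C18, the closest contact at the top is O19···H18 at 2.05 Å. N26-C20 of compound R turns as well on the way.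

With all the drawings on the page, how do the barriers rank across the set? Time to open the energy column. Barriers count from the starting minimum, as gas-phase electronic energy. The first entry in my notes is a climb of 6.4 kcal/mol to the saddle point for compound Q. One starting conformer of each molecule was followed. The end of compound Q lies at 0.1 kcal/mol against the start, which counts as level. The next entry gives a climb of 14.9 kcal/mol to the saddle point for compound R. The end of compound R lies at 0.0 kcal/mol against the start, which counts as level. The final entry gives a barrier of 23.0 kcal/mol for compound P. The second minimum of compound P sits 3.4 kcal/mol above the first. The potential aims to copy ωB97M-V with def2-TZVPD. Now the bookkeeping on the search itself. Each molecule has a single computed saddle point here, and more may exist. With every barrier written down, the ranking can go on the page. The barriers rise in the order compound Q, compound R, compound P. Last note to self, before I close this notebook and move on. The molecules differ in more than the groups beside the axis.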